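`C/[C:4](=[CH:6]/[C:8](C(F)(F)F)=[O:2])[O:9][C:3](=O)c1c(F)c(F)c(F)c(F)c1F`

The bond O2-C3 has to form and the bond O9-C3 has to break. In `C/[C:4](=[CH:6]/[C:8](=[O:2])C(F)(F)F)[O:9][C:3](=O)c1c(F)c(F)c(F)c(F)c1F`, C3 is the carbonyl carbon of a pentafluorobenzoate ester, and its ester oxygen O9 is bonded to C4. C4 also carries a methyl group and is joined by a double bond to C6. C6 is joined by a single bond to C8, and C8 carries a trifluoromethyl group and the ketone oxygen O2. The chain O9, C4, C6, C8, O2 therefore links the two oxygens, and the acyl carbon C3 passes from one end of this chain to the other. The chain has to rearrange in the same step: C8-C6 rises to a double bond and C4-O9 rises to a double bond, while O2-C8 drops to a single bond and C6-C4 drops to a single bond. In the product `C[C:4](=[O:9])/[CH:6]=[C:8](\[O:2][C:3](=O)c1c(F)c(F)c(F)c(F)c1F)C(F)(F)F`, the ketone stands at C4, next to the methyl group, and the ester oxygen O2 stands on C8, next to the trifluoromethyl group.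

The saddle point of this transfer and the minima on both sides were optimised at B3LYP-D3(BJ)/def2-SVP, and every other level here is a single point on those geometries. How high is the barrier to the passage of C3 from O9 to O2? How far does that number differ from level to level? And what reaction energy belongs to the two sides at each level? The level is B3LYP-D3(BJ)/def2-SVP in the gas phase and the energies are given in electronic energy, unless something else is named; a barrier is counted from the reactant at its lowest located minimum.

The shifts come before the barriers themselves. The level with the same functional name comes first, then the two levels with other functional names. In electronic energy in the gas phase, the change from B3LYP-D3(BJ)/def2-SVP to B3LYP/6-31G(d)//B3LYP-D3(BJ)/def2-SVP moves the barrier, counted from the reactant at its lowest located minimum, by 0.0 kcal/mol, which counts as about the same (this shift includes the effect of dropping the dispersion correction). With a second functional name on the same basis set, in electronic energy in the gas phase, the change from B3LYP-D3(BJ)/def2-SVP to PBE0-D3(BJ)/def2-SVP//B3LYP-D3(BJ)/def2-SVP moves the barrier, counted from the reactant at its lowest located minimum, by 0.1 kcal/mol, which counts as about the same. With a third functional name and another basis set, in electronic energy in the gas phase, the change from B3LYP-D3(BJ)/def2-SVP to M06-2X/def2-TZVP//B3LYP-D3(BJ)/def2-SVP raises the barrier, counted from the reactant at its lowest located minimum, by 4.8 kcal/mol.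

Now the barriers, level by level. The passage of C3 between the two oxygens meets a barrier in electronic energy above the reactant at its lowest located minimum at B3LYP-D3(BJ)/def2-SVP in the gas phase that comes to 14.0 kcal/mol. The single points on the same saddle point and minima begin with a barrier in electronic energy above the reactant at its lowest located minimum at B3LYP/6-31G(d)//B3LYP-D3(BJ)/def2-SVP in the gas phase that comes to 14.0 kcal/mol. Next stands a barrier in electronic energy above the reactant at its lowest located minimum at PBE0-D3(BJ)/def2-SVP//B3LYP-D3(BJ)/def2-SVP in the gas phase that comes to 14.1 kcal/mol. The third single point brings a barrier in electronic energy above the reactant at its lowest located minimum at M06-2X/def2-TZVP//B3LYP-D3(BJ)/def2-SVP in the gas phase that comes to 18.8 kcal/mol.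

The two ends of the step are isomers, each a pentafluorobenzoate with a ketone in its chain. Between them the calculation places a 0.6 kcal/mol reaction energy in electronic energy between the separate, relaxed molecules of the two sides at B3LYP-D3(BJ)/def2-SVP in the gas phase. The single points begin with a 0.6 kcal/mol reaction energy in electronic energy between the separate, relaxed molecules of the two sides at B3LYP/6-31G(d)//B3LYP-D3(BJ)/def2-SVP in the gas phase. Next comes a 0.6 kcal/mol reaction energy in electronic energy between the separate, relaxed molecules of the two sides at PBE0-D3(BJ)/def2-SVP//B3LYP-D3(BJ)/def2-SVP in the gas phase. The third single point brings a 0.4 kcal/mol reaction energy in electronic energy between the separate, relaxed molecules of the two sides at M06-2X/def2-TZVP//B3LYP-D3(BJ)/def2-SVP in the gas phase.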